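Both reactions join chloroketene, `O=C=CCl`, to an aldehyde: `COC(C=O)OC` in one case and `O=Cc1cccc(C(F)(F)F)c1` in the other. The first is drawn with its labels as `O=[C:8]=[CH:5]Cl.COC(OC)[CH:7]=[O:3]>>COC(OC)[C@H:7]1[C@H:5](Cl)[C:8](=O)[O:3]1`. In both, the aldehyde carbon C7 takes a new bond to C5, the ketene carbon that bears the chlorine, and the aldehyde oxygen O3 takes a new bond to the central ketene carbon C8. C5-C8 and C7-O3 each drop to a single bond. Each product contains a four-membered ring. The one change is the group on C7, an atom that gains a bond. The dimethoxymethyl group places a saturated carbon with two methoxy groups there, and the 3-(trifluoromethyl)phenyl group places a ring carbon there, with the trifluoromethyl group meta to C7.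

From the structures, the forecaster reasoned that the aryl aldehyde would have to give up part of its conjugation as C7 goes toward tetrahedral geometry. It reasoned that the trifluoromethyl group should also make O3 a poorer donor toward C8. The forecaster expected the dimethoxymethyl group to leave no such conjugation to lose and mistakenly thought its oxygen lone pairs would keep O3 reasonably nucleophilic, when in fact the saturated carbon cuts them off from the carbonyl and the group withdraws electrons inductively. The forecaster concluded that the dimethoxymethyl member would have the lower barrier and guessed a size for the gap.

Energies are given in electronic energy at ωB97M-V/def2-TZVP//B3LYP-D3(BJ)/def2-SVP in the gas phase, unless something else is named, and a barrier is counted from the separated molecules. On the direction of the effect, the blind forecast that the dimethoxymethyl member would have the lower barrier holds: the barrier in electronic energy above the separated molecules at ωB97M-V/def2-TZVP//B3LYP-D3(BJ)/def2-SVP in the gas phase for the dimethoxymethyl member, 14.6 kcal/mol, is lower than that for the 3-(trifluoromethyl)phenyl member, 16.4 kcal/mol. As for its size, the blind forecast of 2.5 kcal/mol for the gap by which the dimethoxymethyl member would lie below the other, both barriers taken in electronic energy above the separated molecules at ωB97M-V/def2-TZVP//B3LYP-D3(BJ)/def2-SVP in the gas phase, came out 0.7 kcal/mol too large, which counts as a hit. The barrier in electronic energy above the separated molecules at ωB97M-V/def2-TZVP//B3LYP-D3(BJ)/def2-SVP in the gas phase of the dimethoxymethyl member lies 1.8 kcal/mol below that of the 3-(trifluoromethyl)phenyl member. For comparison, the barrier in electronic energy above the separated molecules at B3LYP-D3(BJ)/def2-SVP in the gas phase for the 3-(trifluoromethyl)phenyl member, 9.8 kcal/mol, and that for the dimethoxymethyl member, 10.0 kcal/mol, are about the same.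

For the bonds and atoms at the transition state, by bond order is meant the Wiberg bond order in the IAO basis, by charge the IAO charge, at B3LYP-D3(BJ)/def2-SVP. The transition state is early in both members, and the two members are about the same in the mean share of their change in bond order that the two forming bonds have made and the charge on C5, all at the transition state. The varied group stands on C7. The bond to ask about next is C5-C7, set beside C8-O3. At the transition state of the dimethoxymethyl member, C8-O3 and C5-C7 are about equally far along. By contrast, C8-O3 is further along than C5-C7 at the transition state of the 3-(trifluoromethyl)phenyl member. On how evenly the two forming bonds change, the synchronicity at the transition state of the 3-(trifluoromethyl)phenyl member, 0.57, is smaller than that at the transition state of the dimethoxymethyl member, 0.95. At the end of the step, the reaction energy in electronic energy between the separate, relaxed molecules of the two sides at ωB97M-V/def2-TZVP//B3LYP-D3(BJ)/def2-SVP in the gas phase for the dimethoxymethyl member, -42.6 kcal/mol, is lower than that for the 3-(trifluoromethyl)phenyl member, -34.8 kcal/mol.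

Then come the charges on the reacting atoms. The carbon bearing the varied group appears as C7 with a charge of 0.21 e at the transition state of the dimethoxymethyl member and as C7 with a charge of 0.19 e at the transition state of the 3-(trifluoromethyl)phenyl member. At the central ketene carbon, the charge on C8 at the transition state of the dimethoxymethyl member, 0.46 e, is more positive than that at the transition state of the 3-(trifluoromethyl)phenyl member, 0.43 e. At the aldehyde oxygen, the charge on O3 at the transition state of the dimethoxymethyl member, -0.40 e, is more negative than that at the transition state of the 3-(trifluoromethyl)phenyl member, -0.31 e. Does the charge on O3 go along with the barrier here?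

In this pair the lower barrier in electronic energy above the separated molecules at ωB97M-V/def2-TZVP//B3LYP-D3(BJ)/def2-SVP in the gas phase goes with the more negative charge on O3 at the transition state.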